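`C=[C-:6][N@+:4](C)(NC)[C:1](=C)C`

Let me start with what sits on the reacting atoms. N4 carries four groups: a methyl group, a methylamino group, C6 and C1. It bears the formal plus charge. C6 stands right next to it and bears the formal minus charge. C6 also has a double bond to a methylene end and no hydrogen. C1 carries a methyl group and has its own double bond to a methylene end. The reaction as drawn is `C=[C-:6][N@+:4](C)(NC)[C:1](=C)C>>C=[C:6]([C:1](=C)C)[N:4](C)NC`.

Now I compare the two sides. On the right, C1 hangs on C6. N4 keeps its methyl group and its methylamino group, and both formal charges are gone. I count neighbours. N4 has four on the left and three on the right. C6 has two on the left and three on the right. C1 has three on each side, with one partner exchanged. That settles the bookkeeping. C6-C1 forms. N4-C1 breaks. The two double bonds stay as drawn, and the nitrogen-nitrogen bond stays as well. A carbon group passes from a nitrogen to the carbon beside it.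

What is open? I write my questions down. Where on the path does the transition state lie? How high does it stand? Do C6-C1 and N4-C1 change together, or does one come after the other?

I fix my terms now. Unless something else is named, an energy here is an electronic energy at B3LYP-D3(BJ)/def2-SVP in the gas phase, and a barrier is counted from the minimum at the reactant end of the path. Also, by bond order is meant the Wiberg bond order in the IAO basis, by charge the IAO charge.

I walk the path from the reactant end. Two things need watching at every stop: the contact between C6 and C1, and the old bond N4-C1. Here is the opening stop. 4% into the stretch of the path in which the bonds change, the electronic energy at B3LYP-D3(BJ)/def2-SVP in the gas phase stands at 9.6 kcal/mol above the minimum at the reactant end of the path; C6-C1 is 2.12 Å long (bond order 0.11), N4-C1 is 1.52 Å long (0.89).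

I note those two lengths and move on. Next I want the top of the path. Where is it? The transition state lies at 40% of the stretch of the path in which the bonds change. Judged by how far the bond changes have come, the transition state is central.

Now the height of that top. The climb to it comes out as a barrier of 22.2 kcal/mol in electronic energy above the minimum at the reactant end of the path at B3LYP-D3(BJ)/def2-SVP in the gas phase. Beside it stands a barrier of 27.1 kcal/mol in electronic energy above the minimum at the reactant end of the path at ωB97M-V/def2-TZVP//B3LYP-D3(BJ)/def2-SVP in the gas phase.

That leaves my last question, the one about sequence. I have two bonds and one path, and I want to know how they relate. Along the path N4-C1 lags behind C6-C1. I pin that down with the midpoint of each bond. C6-C1 is half changed at 38% of the stretch of the path in which the bonds change. N4-C1 is half changed at 56% of that stretch.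

I go on past the saddle point and look again at the same two atoms on C1, namely C6 and N4. 51% into the stretch of the path in which the bonds change, the electronic energy at B3LYP-D3(BJ)/def2-SVP in the gas phase stands at 20.0 kcal/mol above the minimum at the reactant end of the path; C6-C1 is 1.71 Å long (bond order 0.71), N4-C1 is 1.69 Å long (0.54). The point at 51% of that stretch is not the path's end: its energy stands 89.4 kcal/mol above the minimum at the product end of the path. The step as a whole has a -69.4 kcal/mol reaction energy in electronic energy between the minima at the two ends of the path at B3LYP-D3(BJ)/def2-SVP in the gas phase.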